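Student: What happens to the barrier of this ring closure when the trifluoromethoxy group on the alkyne is swapped for an oxazol-2-yl group?

Tutor: Start with the drawing. The trifluoromethoxy member runs as `C/[N+:3]([CH2-:9])=[CH:4]\[C:2](C)=O.FC(F)(F)OC[C:5]#[CH:7]>>C[N:3]1[CH2:9][CH:7]=[C:5](COC(F)(F)F)[C@@H:4]1[C:2](C)=O`. The oxazol-2-yl member brings the alkyne `[CH:7]#[C:5]Cc1ncco1` to the same ylide, `[CH2-:9]/[N+:3](C)=[CH:4]/[C:2](C)=O`. In the ylide, C4 carries the acetyl group and is joined to N3, which also bears a methyl group and the bare methylene end C9. On the alkyne, C7 is the terminal carbon and C5 carries a methylene group, and the varied group hangs on that methylene. Two bonds form, C4-C5 and C9-C7. The product is a five-membered ring with one nitrogen in it. So the changed group sits neither on a reacting atom nor next to one: it stands one saturated carbon away from C5.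

The forecaster reasoned that the methylene spacer would leave each group acting only through induction and through contact with the ylide. It judged the inductive pull of the two groups to be of comparable order. It pictured the flat oxazol-2-yl ring leaning over the forming bond and gaining dispersion contact. It thought that the ring nitrogen could also find a favourable electrostatic contact with the positive nitrogen-methyl region. The trifluoromethoxy group was thought to be unable to match this. The forecaster concluded that the oxazol-2-yl member would have the lower barrier, and it guessed a figure for the gap.

Unless the sentence names something else, read every energy as electronic energy at ωB97M-V/def2-TZVP on geometries from B3LYP-D3(BJ)/def2-SVP in the gas phase and every barrier as measured from the separated molecules. On the direction of the effect, the blind forecast that the oxazol-2-yl member would have the lower barrier does not hold: the barrier in electronic energy above the separated molecules at ωB97M-V/def2-TZVP//B3LYP-D3(BJ)/def2-SVP in the gas phase for the oxazol-2-yl member, 3.2 kcal/mol, is higher than that for the trifluoromethoxy member, 1.7 kcal/mol. The blind forecast of 1.2 kcal/mol for the gap by which the oxazol-2-yl member would lie below the other, both barriers taken in electronic energy above the separated molecules at ωB97M-V/def2-TZVP//B3LYP-D3(BJ)/def2-SVP in the gas phase, came out 2.7 kcal/mol too large. In the calculation, the barrier in electronic energy above the separated molecules at ωB97M-V/def2-TZVP//B3LYP-D3(BJ)/def2-SVP in the gas phase of the oxazol-2-yl member lies 1.5 kcal/mol above that of the trifluoromethoxy member.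

Next come the transition states. By bond order is meant the Wiberg bond order in the IAO basis, at B3LYP-D3(BJ)/def2-SVP. The change sits at the C5 end of the alkyne, and C4-C5 is the bond to ask about, then C9-C7. For these two bonds and their balance, the two members are about the same in the mean share of their change in bond order that the two forming bonds have made, the share of its change in bond order that C4-C5 has made, the share of its change in bond order that C9-C7 has made and the synchronicity, all at the transition state. At the saddle points themselves, the transition state is early in both members.

The step ends at the product ring, and there the reaction energy in electronic energy between the separate, relaxed molecules of the two sides at ωB97M-V/def2-TZVP//B3LYP-D3(BJ)/def2-SVP in the gas phase for the oxazol-2-yl member, -77.7 kcal/mol, is higher than that for the trifluoromethoxy member, -79.2 kcal/mol. Finally, in the calculation, the barrier in electronic energy above the separated molecules at B3LYP-D3(BJ)/def2-SVP in the gas phase for the trifluoromethoxy member, -1.7 kcal/mol, and that for the oxazol-2-yl member, -2.0 kcal/mol, are about the same.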